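Given `O=[C:3]1[CH2:2][C@:6](c2ccccc2)(c2cccnc2)[O:4]1>>O=[C:3]=[O:4].c1ccc([C:6](c2cccnc2)=[CH2:2])cc1`, which bonds have to be made and broken, and what barrier should I write down for this step?

The bonds to be broken are C2-C3 and C6-O4, and on the side of the bonds to be made, C2-C6 and O4-C3 each rise to a double bond. As drawn, from left to right, this step is a loss of carbon dioxide from a beta-lactone ([2+2] cycloreversion to an alkene).

Look at the reactant atom by atom. It holds one four-membered ring, and going round that ring you meet C3, C2, C6 and O4. C3 is the carbonyl carbon of the lactone: it bears a double bond to an oxygen outside the ring, and single bonds to the ring oxygen O4 and to C2. C2 is a methylene carbon with two hydrogens, and it stands between C3 and C6. O4 has two neighbours, C3 and C6. C6 carries no hydrogen: its four neighbours are O4, C2, a phenyl ring and a pyridine ring. The pyridine ring is attached through a carbon that has one further ring carbon between it and the nitrogen. The four neighbours of C6 are all different, so C6 is a stereocentre, and the reactant is drawn with one definite configuration at it.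

No hydrogen changes place, and both aromatic rings stay on C6 as drawn. One molecule goes in and two come out. The first product is carbon dioxide, `O=[C:3]=[O:4]`, in which C3 bears double bonds to both of its oxygens. The second is the alkene `[CH2:2]=[C:6](c1ccccc1)c1cccnc1`, in which C2 is a terminal methylene carbon and C6 bears the phenyl ring, the pyridine ring and a double bond to C2.

Both barriers count from the reactant at its lowest located minimum, at B3LYP-D3(BJ)/def2-SVP, with geometries and harmonic frequencies of that level, as an ideal gas at 298.15 K and 1 atm; in this class one molecule passes through the saddle point. Added here are the changes in zero-point energy and thermal enthalpy and the entropy term, which is minus the temperature times the change in entropy. The barrier goes from 27.5 kcal/mol in electronic energy to 26.0 kcal/mol in free energy: by -1.5 kcal/mol. Over 170 counted reactions of the class: a median of -2.9 kcal/mol, -3.4 kcal/mol to -2.3 kcal/mol for four in five; here it lies over that range. Taking 2.9 kcal/mol off the electronic barrier of each of these reactions gave the one in free energy to within 0.6 kcal/mol in at least four cases in five: the margin to keep. Here: 27.5 kcal/mol less 2.9 kcal/mol leaves 24.6 kcal/mol, against 26.0 kcal/mol computed: 1.4 kcal/mol apart, outside the margin. With the geometries unchanged, a better level, ωB97M-V/def2-TZVP, gives this step an electronic barrier of 34.9 kcal/mol.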